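`C=C/[C:1](CC(=O)OC)=[CH:5]\[CH:8]=[CH:7]/[CH3:3]`

Start with C1 in the reaction `C=C/[C:1](CC(=O)OC)=[CH:5]\[CH:8]=[CH:7]/[CH3:3]>>C=C[C@@H:1](CC(=O)OC)/[CH:5]=[CH:8]\[CH:7]=[CH2:3]`: you see that it carries a vinyl group and a methylene leading to the ester group, and that it is double-bonded to C5. What sits at the other end of the chain? C3 is a methyl carbon on C7, and it carries H3. Which bonds change? H3-C3 breaks and H3-C1 forms. C3-C7 and C8-C5 each rise to a double bond, while C7-C8 and C5-C1 each drop to a single bond. As drawn, from left to right, this step is a [1,5]-sigmatropic hydrogen shift.

What would you expect from these structures? The forecaster pictured H3 caught in a nonlinear bridge with the pi system spread over five carbons. It expected the vinyl group and the ester-bearing methylene on C1 to offer only mild stabilization. It reasoned that the ester should act as a spectator behind its methylene. The forecaster reasoned that saturating C1 should split the conjugated triene into a diene and an isolated vinyl group. It expected a trisubstituted alkene to give way to a monosubstituted one at a further cost. It expected the step to end uphill.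

Now to the saddle point. Here the level is ωB97M-V/def2-TZVP//B3LYP-D3(BJ)/def2-SVP in the gas phase, energies are told in electronic energy and a barrier is measured from the reactant at its lowest located minimum, save where something else is named. The calculation gives a barrier of 43.6 kcal/mol above the reactant at its lowest located minimum, in electronic energy at ωB97M-V/def2-TZVP//B3LYP-D3(BJ)/def2-SVP in the gas phase. On the barrier, the blind forecast of 35.0 kcal/mol for the barrier in electronic energy above the reactant at its lowest located minimum at ωB97M-V/def2-TZVP//B3LYP-D3(BJ)/def2-SVP in the gas phase lies 8.6 kcal/mol under the calculated value.

Is that the only way to quote it? Bring in zero-point energy and you have a barrier of 40.5 kcal/mol above the reactant at its lowest located minimum, in electronic energy with zero-point energy at ωB97M-V/def2-TZVP//B3LYP-D3(BJ)/def2-SVP in the gas phase. What about enthalpy? There you find a barrier of 39.7 kcal/mol above the reactant at its lowest located minimum, in enthalpy at ωB97M-V/def2-TZVP//B3LYP-D3(BJ)/def2-SVP in the gas phase. Free energy comes next, with a barrier of 42.0 kcal/mol above the reactant at its lowest located minimum, in free energy (harmonic, 1 atm) at ωB97M-V/def2-TZVP//B3LYP-D3(BJ)/def2-SVP in the gas phase. What does the treatment of low modes after Grimme do? It gives each vibration an entropy between that of a harmonic oscillator and that of a free rotor, closer to the rotor the softer the vibration, and the other terms stay harmonic. With that treatment you read a barrier of 41.6 kcal/mol above the reactant at its lowest located minimum, in free energy (low modes after Grimme, 1 atm) at ωB97M-V/def2-TZVP//B3LYP-D3(BJ)/def2-SVP in the gas phase. Now the standard state: the harmonic treatment gives a barrier of 42.0 kcal/mol above the reactant at its lowest located minimum, in free energy (harmonic, 1 M) at ωB97M-V/def2-TZVP//B3LYP-D3(BJ)/def2-SVP in the gas phase. The treatment of low modes gives a barrier of 41.6 kcal/mol above the reactant at its lowest located minimum, in free energy (low modes after Grimme, 1 M) at ωB97M-V/def2-TZVP//B3LYP-D3(BJ)/def2-SVP in the gas phase.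

From where do you count? Every barrier so far starts at the reactant's lowest minimum. The minimum at the reactant end of the path is a starting point of its own, and from it you get a barrier of 38.0 kcal/mol above the minimum at the reactant end of the path, in electronic energy at ωB97M-V/def2-TZVP//B3LYP-D3(BJ)/def2-SVP in the gas phase.

Where does the step lead? The path shows a reaction energy of 2.4 kcal/mol between the minima at the two ends of the path, in electronic energy at ωB97M-V/def2-TZVP//B3LYP-D3(BJ)/def2-SVP in the gas phase. The geometry level gives a reaction energy of 3.9 kcal/mol between the minima at the two ends of the path, in electronic energy at B3LYP-D3(BJ)/def2-SVP in the gas phase. The step has a reaction energy of 5.0 kcal/mol between the reactant and the product, each at its lowest located minimum, in electronic energy at ωB97M-V/def2-TZVP//B3LYP-D3(BJ)/def2-SVP in the gas phase. As for the energy of the step, the blind forecast of 5.0 kcal/mol for the reaction energy in electronic energy between the reactant and the product, each at its lowest located minimum at ωB97M-V/def2-TZVP//B3LYP-D3(BJ)/def2-SVP in the gas phase is exactly the calculated value and counts as a hit.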